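Groups on the reacting atoms, read straight off the drawing of the step: `CC[C:1]([C:4](=[OH+])[CH:5]=[CH2:8])=[CH2:6]>>CC[C:1]1=[C:4](O)[CH+:5][CH2:8][CH2:6]1`. The reactant is a small open-chain cation, `[CH2:8]=[CH:5][C:4](=[OH+])[C:1](=[CH2:6])CC`, with its formal positive charge on oxygen. C4 carries that oxygen, which has one hydrogen on it and is doubly bonded to C4. C4 has two carbon neighbours, C1 and C5, and each of them carries a carbon-carbon double bond of its own. The chain therefore runs C6, C1, C4, C5, C8, with the oxygen on the middle carbon. C1 bears the one alkyl group in the molecule, an ethyl group. C5 bears a single hydrogen. C6 and C8, the two chain ends, are both methylene ends: two hydrogens each, with no substituent on either. Note for later: the ethyl group sits next to C6, on C1, and C8 has the hydrogen-bearing C5 beside it.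

The product is `CC[C:1]1=[C:4](O)[CH+:5][CH2:8][CH2:6]1`, a five-membered carbocycle. Going round the ring, the atoms are C1, C4, C5, C8, C6. The ethyl group stays on C1. The oxygen stays on C4, now as a neutral hydroxyl group. C5 still has its one hydrogen and now carries the formal positive charge. C6 and C8 are now neighbouring ring methylene groups.

As drawn, from left to right, this step is a Nazarov cyclisation.

My account of the bonds, as drawn. One bond forms: C8-C6 forms, and it joins the two methylene ends, which closes the ring. No bond is lost outright. C8-C5 drops to a single bond. C1-C6 drops to a single bond. The one carbon-carbon double bond drawn in the product links the carbon with the ethyl group to the carbon with the hydroxyl group, and the link from carbon to oxygen is drawn single there. C5-C4 is drawn as a single bond on both sides. The two drawings hold the same atoms, and every hydrogen stays on the atom that carried it in the reactant.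

How far a bond has come means the share that it has made of its change in Wiberg bond order between the path's two ends; energies are electronic, at B3LYP-D3(BJ)/def2-SVP, in the gas phase, counted from the minimum at the reactant end of the path. This step's barrier is 14.0 kcal/mol and its reaction energy -15.0 kcal/mol. The saddle point in numbers: C8-C6 2.18 Å (bond order 0.40). There the forming bond has come 38% of its way; in its class, 34 steps computed alike, the median is 45% and eight of ten lie between 36% and 51%: this step lies inside that span. Of these steps the half with a reaction energy of -2.8 kcal/mol or under has its saddle points at a median of 38%, the other half at 48%: in this class the bonds have come less far at the saddle points of the steps with the lower reaction energies; this step is of the half with the lower reaction energies. From class to class: of the 87 classes computed alike, the third whose median reaction energies are the most downhill (-107.9 kcal/mol to -31.5 kcal/mol) has its classes' saddle points at a median of 27%, the middle third 39%, the third at the uphill end (-9.5 kcal/mol to +39.7 kcal/mol) 51%; this step's class, at -2.8 kcal/mol, is of the last third; for related steps textbooks know this direction, the more downhill the earlier the saddle point, as the Hammond postulate.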